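`FC(F)(F)[C:4]#[N+:6][O-:5].FC(F)[C:3](C(F)(F)F)=[O:9]`

How do I get from one reaction energy of this step to the other, and what margin do I keep?

The ring in which the bonds change has five atoms, C3, O9, C4, N6 and O5, and the reaction that closes it is `FC(F)(F)[C:4]#[N+:6][O-:5].FC(F)[C:3](C(F)(F)F)=[O:9]>>FC(F)[C@@:3]1(C(F)(F)F)[O:5][N:6]=[C:4](C(F)(F)F)[O:9]1`. The step drawn here, read from left to right, is a 1,3-dipolar cycloaddition of a nitrile oxide to a carbonyl group.

On the left stand two molecules. The nitrile oxide `[O-:5][N+:6]#[C:4]C(F)(F)F` offers a chain of three reacting atoms, C4, N6 and O5, with a triple bond C4-N6 and a single bond O5-N6. N6 bears the formal positive charge, O5 bears the formal negative charge, and C4 carries a trifluoromethyl group. The ketone `[O:9]=[C:3](C(F)F)C(F)(F)F` brings the double bond O9-C3, and its carbon C3 carries a trifluoromethyl group and a difluoromethyl group.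

On the right stands one molecule, `FC(F)[C@@:3]1(C(F)(F)F)[O:5][N:6]=[C:4](C(F)(F)F)[O:9]1`, a five-membered ring with two oxygen atoms and one nitrogen atom in it. Two new single bonds appear on this side: C4-O9 joins the carbon of the nitrile oxide to the oxygen of the ketone, and O5-C3 joins the oxygen of the nitrile oxide to the carbon of the ketone. Nothing in the drawing breaks outright. O9-C3 drops to a single bond. C4-N6, triple on the left, stands as a double bond on the right. Both formal charges are gone from the product. C3 now holds four different substituents, O5, O9 and its two fluorinated groups, and the product is drawn as one of its two mirror-image forms.

Both reaction energies are taken between the separate, relaxed molecules of the two sides, the reactant side's energy being taken off the product side's; throughout this class two molecules become one; energies, geometries and harmonic frequencies alike come from B3LYP-D3(BJ)/def2-SVP, gas phase; free energies are for ideal gases at 298.15 K, each species at 1 atm; the entropy term of a correction is minus that temperature times the change of entropy, so a loss of entropy gives it a plus sign. This step has an electronic reaction energy of -39.0 kcal/mol; in free energy it stands at -20.6 kcal/mol: a correction of +18.4 kcal/mol. By itself the entropy term is +16.4 kcal/mol: of two molecules' translation and rotation only one molecule's is left in the product; zero-point energy and thermal enthalpy make up the other +2.0 kcal/mol of the correction. Over all 30,148 computed steps in which two molecules become one, whatever their class, none larger than 28 non-hydrogen atoms, the correction has a median of +18.1 kcal/mol, and four in five lie between +16.0 kcal/mol and +19.8 kcal/mol; where no class is known, the rule by the count of molecules serves: add 18.1 kcal/mol to the electronic reaction energy and keep a margin of 2.1 kcal/mol. The margin is too narrow for some kinds of joining, though, whose correction is only about 15 kcal/mol. In this one class 75 steps are counted: median correction +17.4 kcal/mol, four fifths of them between +16.2 kcal/mol and +18.4 kcal/mol; this step lies at the upper end of that range. To estimate the reaction energy in free energy of a further step of this class, add 17.4 kcal/mol to its electronic reaction energy and allow a margin of 1.2 kcal/mol, that range's farthest reach from its median, which covers at least four in five of the counted steps; it is the correction's spread that the margin measures: how accurate the reaction energy is at this level is another matter. This step by the count of molecules: -20.9 kcal/mol, against -20.6 kcal/mol from the calculation, a gap of 0.3 kcal/mol, inside the count's margin of 2.1 kcal/mol. With the class's median instead, -39.0 kcal/mol plus 17.4 kcal/mol makes -21.6 kcal/mol, 1.0 kcal/mol away from the computed -20.6 kcal/mol, inside the class's margin of 1.2 kcal/mol; on this step the rule by the count of molecules is the closer of the two.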